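`N#C/[CH:4]=[CH:8]/[CH:2]=[CH2:6].O=[N+]([O-])[CH:3]=[CH2:5]>>N#C[C@H:4]1[CH:8]=[CH:2][CH2:6][CH2:5][C@H:3]1[N+](=O)[O-]`

`CO/[CH:4]=[CH:8]/[CH:2]=[CH2:6].O=[N+]([O-])[CH:3]=[CH2:5]>>CO[C@@H:4]1[CH:8]=[CH:2][CH2:6][CH2:5][C@@H:3]1[N+](=O)[O-]`

Taken from left to right as drawn, the one reaction is a Diels-Alder reaction and so is the other.

One group separates the two reactions: the cyano member has a cyano group on C4, and the methoxy member has a methoxy group there, joined through its oxygen. The left-hand side of each reaction holds two molecules. One is an open chain of four carbons, C6, C2, C8 and C4, with double bonds at C6-C2 and C8-C4. The other is a two-carbon alkene, C5 and C3, with a nitro group on C3. The right-hand side of each reaction holds one molecule, with a ring of six atoms. Two bonds stand there that the left-hand side lacks: C6-C5 and C4-C3 form, and they close the ring. C6-C2, C8-C4 and C5-C3 each drops to a single bond, and C2-C8 rises to a double bond. The group that differs between the members sits directly on C4, an atom whose bonds change. On the left-hand side, C4 is an end of the chain, double-bonded to C8. On the right-hand side, C4 is a ring carbon bonded to C8 and C3, and the group stands next to C3, the carbon with the nitro group.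

Either member's reaction energy is a difference between the separate, relaxed molecules of the two sides: right-hand side less left-hand side; lower means further towards the negative; at 1.0 kcal/mol or less apart, two reaction energies are too close to call; what is compared throughout is the electronic reaction energy in the gas phase; the four numbers rest on the structures optimised at B3LYP-D3(BJ)/def2-SVP. The cyano member has a reaction energy of -42.7 kcal/mol at B3LYP-D3(BJ)/def2-SVP, the methoxy member one of -43.7 kcal/mol: too close to call, the difference being 1.0 kcal/mol. Taken at B3LYP-D3(BJ)/def2-TZVP, the reaction energy is -34.5 kcal/mol in the cyano member's case and -36.0 kcal/mol in the methoxy member's: the methoxy member is lower in reaction energy by 1.5 kcal/mol. Run the methoxy member's reaction forwards and the cyano member's backwards, on paper: the energy of that exchange is the methoxy member's reaction energy less the cyano member's. The step from B3LYP-D3(BJ)/def2-SVP to B3LYP-D3(BJ)/def2-TZVP changes the reaction energy of the cyano member by +8.2 kcal/mol and that of the methoxy member by +7.7 kcal/mol: the difference goes from -1.0 kcal/mol to -1.5 kcal/mol, a change of 0.5 kcal/mol. Within the class (3,580 counted pairs from 3,825 reactions), by size, reaction energies shift by 7.7 kcal/mol in the median and differences change by 0.4 kcal/mol; eight in ten differences change by no more than 0.9 kcal/mol; 2,304 pairs can be ranked at B3LYP-D3(BJ)/def2-SVP, and at B3LYP-D3(BJ)/def2-TZVP the ranking is unchanged in 2,049, reversed in 27 and lost, as too close, in 228; this pair was itself counted. For one more pair from the class, carry the difference at B3LYP-D3(BJ)/def2-SVP over unchanged; eight times out of ten the difference at B3LYP-D3(BJ)/def2-TZVP lies within 0.9 kcal/mol of that; the lower member stays the lower in 2,049 of 2,304 pairs that can be ranked; for a single reaction energy the median shift is 7.7 kcal/mol, two times the difference's 0.4 kcal/mol or more; the counts compare one setting with the other and give no verdict on either level. This pair's own difference changes by 0.5 kcal/mol between the two settings, within the rule's 0.9 kcal/mol; at B3LYP-D3(BJ)/def2-SVP no lower member can be named, while at B3LYP-D3(BJ)/def2-TZVP the methoxy member lies lower.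

How often such an estimate holds was counted on some computed cases of the class; for further cases it may hold less often.

B3LYP-D3(BJ)/def2-TZVP puts the reaction energies too high: on the same geometries ωB97M-V/def2-TZVP gives -44.8 kcal/mol for the cyano member and -45.5 kcal/mol for the methoxy member.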